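Notes on this one step, as drawn: `O[CH2:5][C:1]1([CH2:6][OH:9])CO1>>O/[CH:5]=[C:1]1/CO1.[H][H].[O:9]=[CH2:6]`. A class here gathers steps in which the same bonds change; in this step a hydrogen-hydrogen bond forms, a carbon-carbon bond breaks, a carbon-hydrogen bond breaks, a hydrogen-oxygen bond breaks, a carbon-carbon single bond becomes a double bond and a carbon-oxygen single bond becomes a double bond; its fellow members are steps that start from one molecule, from two public data sets, recomputed here. The class takes in which changing bonds share an atom and leaves out all else in a structure; in size the members go up to 8 non-hydrogen atoms.

Bonds to make and break: H9-H5 forms, C5-H5 breaks, C6-C1 breaks and O9-H9 breaks. The reactant is a single molecule, `O[CH2:5][C:1]1([CH2:6][OH:9])CO1`, an oxirane: a three-membered ring of C1, an unlabelled methylene carbon and an unlabelled oxygen. C1 is the ring carbon with no hydrogen on it, and it bears two side arms, C5 and C6. C5 is a carbon with two hydrogens, H5 being one of them, and an unlabelled hydroxyl oxygen. C6 is a methylene carbon bonded to the hydroxyl oxygen O9, and H9 is the hydrogen on O9. Along the drawn bonds, H5 and H9 are the two ends of the chain H5, C5, C1, C6, O9, H9. At the saddle point the reacting atoms form a ring of six atoms, with H9 and H5 closing it. The product side has three molecules. H9 and H5 end up as dihydrogen, `[H][H]`. C6 and O9 end up as formaldehyde, `[CH2:6]=[O:9]`, where O9-C6 rises to a double bond. The remaining molecule is `O/[CH:5]=[C:1]1/CO1`: C1-C5 rises to a double bond pointing out of the oxirane ring, and C5 now bears one hydrogen and the hydroxyl oxygen.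

The two barriers are taken from the minimum at the reactant end of the path; one level serves throughout, B3LYP-D3(BJ)/def2-SVP in the gas phase, for geometries and harmonic frequencies too; in this class one molecule passes through the saddle point. Vibrations keep half a quantum each even at absolute zero: the zero-point energy; its change on the way to the saddle point goes into the barrier. For this step the calculation gives 88.4 kcal/mol in electronic energy and 80.2 kcal/mol with zero-point energy: its correction is -8.2 kcal/mol. Four in five of 41 counted steps of the class show a correction from -8.4 kcal/mol to -6.2 kcal/mol, median -7.3 kcal/mol; this step's correction lies inside that range. The rule to carry over: electronic barrier less 7.3 kcal/mol gives the barrier with zero-point energy, within 1.1 kcal/mol for at least four in five counted steps. Checked on this step itself: 81.1 kcal/mol from the rule, 80.2 kcal/mol from the calculation, a distance of 0.9 kcal/mol, inside the margin. B3LYP-D3(BJ)/def2-SVP puts this step's electronic barrier too low: on the same geometries ωB97M-V/def2-TZVP gives 98.0 kcal/mol.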